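Which bonds have to be made and which broken on the way through `Fc1ccccc1[C:4]#[N+:2][S-:5].CC[C:1]#[CH:3]>>CC[c:1]1[s:5][n:2][c:4](-c2ccccc2F)[cH:3]1`?

As drawn, from left to right, this step is a 1,3-dipolar cycloaddition of a nitrile sulfide to an alkyne.

Two bonds have to be made: C4-C3 forms and S5-C1 forms. No bond breaks outright, nothing leaves either partner, and every atom of both molecules ends up in the one product. One reactant, `Fc1ccccc1[C:4]#[N+:2][S-:5]`, holds a chain of three atoms, C4, N2 and S5. C4 is triple-bonded to N2, and N2, with a formal positive charge, is singly bonded to S5, which has a formal negative charge. C4 also carries a phenyl ring with a fluorine ortho to C4. The other reactant, `[CH:3]#[C:1]CC`, is a butyne with its triple bond C3-C1 at the end of the chain: C3 carries a hydrogen, C1 an ethyl group. The product, `CC[c:1]1[cH:3][c:4](-c2ccccc2F)[n:2][s:5]1`, is an isothiazole, a ring of five atoms. On the product side N2 and S5 carry no formal charge. C4-N2, triple in the reactant, is one double bond of the ring as drawn, and C3-C1, triple in the alkyne, is the other. The ethyl-bearing C1 is the carbon bonded to S5, and the hydrogen-bearing C3 is the one bonded to C4.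

A reaction energy is the difference between the separate, relaxed molecules of the two sides; the geometries come from B3LYP-D3(BJ)/def2-SVP and stay the same at both levels; the energies are electronic, in the gas phase.

The reaction energy of this step is -80.3 kcal/mol at M06-2X/def2-TZVP, -87.0 kcal/mol at ωB97M-V/def2-TZVP: the reaction energy shifts by -6.7 kcal/mol.

Over 396 counted steps of this class, the median shift is -6.8 kcal/mol and eight of ten fall between -7.8 kcal/mol and -5.9 kcal/mol; this step is among those counted and lies inside that span.

For a further step of this class, the estimate of the reaction energy at ωB97M-V/def2-TZVP is the value at M06-2X/def2-TZVP less 6.8 kcal/mol, allowing 1.0 kcal/mol (how far that span reaches from its median); such a margin covers the move from one level to the other and says nothing of the error left at the second.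

This step by the rule: -80.3 kcal/mol less 6.8 kcal/mol comes to -87.1 kcal/mol; the value computed at ωB97M-V/def2-TZVP is -87.0 kcal/mol, a gap of 0.1 kcal/mol, inside the margin.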